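`C[C@@:9]1(c2cccc(Cl)c2)[CH:8]=[CH:5][O:1]1`

The bonds at stake are O1-C9, O1-C5, C8-C9 and C5-C8, and the reaction that involves them is drawn as `C[C@@:9]1(c2cccc(Cl)c2)[CH:8]=[CH:5][O:1]1>>C/[C:9](c1cccc(Cl)c1)=[CH:8]/[CH:5]=[O:1]`. The step drawn here, read from left to right, is a four-electron ring opening of a 2H-oxete.

The reactant, `C[C@@:9]1(c2cccc(Cl)c2)[CH:8]=[CH:5][O:1]1`, contains a four-membered ring that holds one oxygen atom and three carbon atoms, with one carbon-carbon double bond inside the ring. In the labels of the drawing, the ring runs from O1 to C5, on to C8, on to C9 and back to O1. C5 and C8 are the two alkene carbons of the ring, and each bears one hydrogen. O1 carries no substituent, and its two bonds both lie in the ring. C9 is the saturated ring carbon: it is bonded to O1 and C8, and it bears a methyl group and a phenyl group with a chlorine atom at a meta position. The carbon that holds the chlorine lies two ring bonds from the phenyl carbon attached to C9. Of the four reacting atoms, C9 alone bears substituents other than hydrogen, and it is the one stereocentre of the reactant.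

The product, `C/[C:9](=[CH:8]/[CH:5]=[O:1])c1cccc(Cl)c1`, is an open-chain enal. C5 is its aldehyde carbon, with O1 as the carbonyl oxygen and C8 as its neighbour in the chain, and C8 is doubly bonded to C9. Reading across the two drawings, O1-C9 breaks, and it is the one bond lost outright. No new pair of atoms is joined: each of the other three bonds links atoms that are already bonded in the reactant. O1-C5 rises to a double bond, C8-C9 rises to a double bond, and C5-C8 drops to a single bond. C5 and C8 each keep their hydrogen. C9 keeps its methyl group and its chlorophenyl group, and as a doubly bonded carbon it is no longer a stereocentre in the product. The ring of the reactant has no counterpart in the product, which is a single chain ending in the aldehyde. What remains to be asked of the path is how far these bond changes have come at the saddle point.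

Energies are electronic, at B3LYP-D3(BJ)/def2-SVP in the gas phase, counted from the minimum at the reactant end of the path; how far a bond has come means the share made of its change in Wiberg bond order between the path's two ends. This step's barrier is 21.9 kcal/mol and its reaction energy -26.0 kcal/mol. At the saddle point O1-C9 measures 2.08 Å (bond order 0.41). At the saddle point the breaking bond has come 59% of its way; its class, 209 steps computed alike, has a median of 48%, with eight of ten from 45% to 57%: this step lies over the upper end of that span. Up to a reaction energy of -27.6 kcal/mol, their median, these steps make up the more downhill half, with saddle points at a median of 48%; the other half at 50%: 2 points apart, the more downhill half the less far along, but step by step the tie is weak (a correlation of +0.23 between reaction energy and progress; under +0.50): in this class the two halves do not part clearly; this step is of the less downhill half. Its class beside two others computed alike, in the order of their median reaction energies; each gives that median and the median of how far the bonds have come at the saddle points: an epoxidation of an alkene by a peracid (the Prilezhaev reaction), 120 steps: -52.6 kcal/mol, 28%; this step's class, 209 steps: -27.6 kcal/mol, 48%; a [2+2] cycloreversion of a cyclobutanone to a ketene and an alkene, 32 steps: +22.7 kcal/mol, 52%. Eight of ten or more of the steps of this step's class keep within 9 points of its median; allow for as much on a next step of the class.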